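The forecaster thought at once of a cycloaddition in which a dipole with three heavy atoms would add across the carbonyl bond of an aldehyde. The drawn structures give the frame. In `[O+:4]([O-:5])=[CH2:7].COC[CH:2]=[O:9]>>COC[C@H:2]1[O:5][O:4][CH2:7][O:9]1` the new bonds are C7-O9 and O5-C2, and the product carries a ring of five atoms, three of them oxygen. On paper C7-O4 drops to a single bond, and O9-C2 drops to a single bond as well. To name the molecules, partner A is `[CH2:7]=[O+:4][O-:5]`, which bears O4, O5 and C7, and partner B is `COC[CH:2]=[O:9]`, which bears C2 and O9.

The forecaster reasoned that O5 would carry the negative charge of the dipole and that C2 would be the site of the aldehyde most open to attack. It reasoned that this contact should drive the approach, so that O5-C2 would be the shorter of the two new contacts at the saddle point. The forecaster judged O9 to be a weaker nucleophile and C7 a weaker electrophile, so C7-O9 was expected to stay the longer one. The forecaster argued that two new sigma bonds would replace weaker pi bonding, so that the step should release much energy. With such a driving force the transition state was expected to come early. The forecaster assumed that attraction between the charged oxygen terminus and the carbonyl carbon would offset the cost of bending the two molecules, so the barrier was expected to be positive and close to zero.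

The geometry comes before the energies. At the saddle point the reacting atoms form a ring of five atoms, and the optimised structure has C7-O9 at 2.29 Å at the transition state. On this distance, the forecast of 2.45 Å for C7-O9 is 0.16 Å longer than the calculated value. The other contact appears as O5-C2 at 2.19 Å. The forecast of 2.05 Å for O5-C2 is 0.14 Å shorter than the calculated value and counts as a hit. For reference, the finished ring has C7-O9 at 1.41 Å at the product end of the path and O5-C2 at 1.42 Å.

How far has the bonding changed at these distances? A convention is needed here: the charges are IAO charges and the bond orders are of Wiberg's kind, in the IAO basis, at B3LYP-D3(BJ)/def2-SVP. The two new contacts show a C7-O9 bond order of 0.16 at the transition state and an O5-C2 bond order of 0.23. The two former double bonds show a C7-O4 bond order of 1.52 and an O9-C2 bond order of 1.69. Expressed as progress, the two forming bonds have made 11% of their change in bond order on average. Regarding the place of the saddle point along the path, the blind forecast that the transition state would be early holds: this is an early transition state.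

The flow of charge between the molecules is the next question. In the calculation, partner A has given up 0.06 e of charge at the transition state. The frontier orbitals give the two possible pairings: the gap from the HOMO of partner A to the LUMO of partner B at B3LYP-D3(BJ)/def2-SVP, 5.8 eV, is larger than the gap from the HOMO of partner B to the LUMO of partner A at B3LYP-D3(BJ)/def2-SVP, 4.2 eV.

The energies come last, and their convention is stated once: what follows is electronic energy at ωB97M-V/def2-TZVP on geometries from B3LYP-D3(BJ)/def2-SVP in the gas phase wherever nothing else is named, with each barrier counted from the separated molecules. The whole step has a reaction energy of -60.1 kcal/mol in electronic energy between the separate, relaxed molecules of the two sides at ωB97M-V/def2-TZVP//B3LYP-D3(BJ)/def2-SVP in the gas phase. The saddle point can be split into what the bending costs and what the contact returns. For the bending, the electronic distortion energy of partner A at B3LYP-D3(BJ)/def2-SVP in the gas phase, 2.4 kcal/mol, and that of partner B, 2.7 kcal/mol, are about the same. Against these costs stands an electronic interaction energy of -20.5 kcal/mol between the two distorted partners at the transition state at B3LYP-D3(BJ)/def2-SVP in the gas phase. On the level of the geometries this leaves a barrier of -15.3 kcal/mol in electronic energy above the separated molecules at B3LYP-D3(BJ)/def2-SVP in the gas phase. The refined single-point energy yields a barrier of -13.1 kcal/mol in electronic energy above the separated molecules at ωB97M-V/def2-TZVP//B3LYP-D3(BJ)/def2-SVP in the gas phase. Set against that figure, the blind forecast of 2.5 kcal/mol for the barrier in electronic energy above the separated molecules at ωB97M-V/def2-TZVP//B3LYP-D3(BJ)/def2-SVP in the gas phase lies 15.6 kcal/mol over the calculated value.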